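Side by side, as drawn: `C/N=C(C)/[O+:2]=[C-:11]\[CH3:1]>>C/N=C(\C)[O:2][CH:11]=[CH2:1]`, and then `[CH2:8]=[NH+:6][CH2-:13].[H]/N=[CH:9]\N>>[H]/N=[C:9](\N)[CH2:13][NH:6][CH3:8]`.

Taking the first reaction, a hydrogen shift inside one molecule, and the second reaction, an azomethine ylide taking up a formamidine, how do their two barriers stand to each other in electronic energy, and how in free energy?

I read a scheme the way I read any route on a whiteboard: what is attached to what, what carries a charge, and what has moved by the end.

The first reaction has one starting material, `C/N=C(C)/[O+:2]=[C-:11]\[CH3:1]`. Its backbone is an imidate: a central carbon with a methyl group, a double bond to a nitrogen that bears a methyl group of its own, and a single bond to O2. O2 carries a formal plus charge and is drawn with a double bond to C11, which carries a formal minus charge. C11 has two neighbours and no hydrogen: O2 on one side and C1 on the other. C1 is a methyl carbon, and H1 is one of its three hydrogens. Everything that changes happens around these four atoms.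

Now the product, `C/N=C(\C)[O:2][CH:11]=[CH2:1]`. H1 has moved from C1 to its neighbour C11. C11-H1 forms and C1-H1 breaks in the same step. C11-C1 rises to a double bond, and C11-O2 drops to a single bond. The two formal charges are gone from the drawing. What stands at the end is a vinyl group on O2, with C1 as its methylene end, a group that was not there at the start. The imidate part, with its two methyl groups and its carbon-nitrogen double bond, is drawn the same on both sides. At the transition state C1, C11 and H1 form a ring of three atoms, and C11-O2 lies outside it. One molecule goes in and one comes out, with the same atoms in a new arrangement.

The second reaction has two starting materials. One is the azomethine ylide `[CH2:8]=[NH+:6][CH2-:13]`, a chain of three heavy atoms: C8, N6 and C13. C8 is a methylene end with a double bond to N6. N6 bears one hydrogen and a formal plus charge. C13 is the other methylene end and carries a formal minus charge. The other starting material is formamidine, `[H]/N=[CH:9]\N`. Its carbon C9 bears H9, a double bond to a nitrogen with one hydrogen, and a single bond to an amino group.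

The product, `[H]/N=[C:9](\N)[CH2:13][NH:6][CH3:8]`, is a single neutral molecule. C13-C9 forms, and that bond joins the two starting materials. C9-H9 breaks and C8-H9 forms, so H9 ends up at the far side of the ylide chain and C8 becomes a methyl group on N6. C8-N6 drops to a single bond. The charges on N6 and C13 are gone from the drawing. At the end C9 still carries its two nitrogens, now with a carbon side chain where it had a hydrogen, and that chain holds a secondary amine at N6. At the transition state the reacting atoms C13, N6, C8, H9 and C9 form a ring of five atoms.

Put the two drawings next to each other. Each starts with a plus and a minus charge on neighbouring atoms and ends with none. Each moves a hydrogen from one carbon to another, and each keeps every atom it started with, with nothing left over as a by-product. Each keeps a carbon-nitrogen double bond in the drawing. The differences are just as plain. The hydrogen in the first reaction goes to the next carbon along, while the one in the second reaction crosses from one molecule to the other. The second reaction makes a new carbon-carbon bond between molecules, and the first reaction makes none. The rings at the two transition states have three and five atoms. The groups around the reacting atoms have little in common.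

Counting the starting materials in each drawing, two molecules go into the second reaction, one into the first reaction; in both a hydrogen is among the atoms whose bonds form or break.

The first reaction's barriers are counted from the minimum at the reactant end of the path, the second's from the separated molecules; all stand at ωB97M-V/def2-TZVP on geometries from B3LYP-D3(BJ)/def2-SVP in the gas phase. Temperature 298.15 K; zero-point and thermal terms from a frequency calculation at B3LYP-D3(BJ)/def2-SVP.

For the first reaction, in kcal/mol: 20.8 in electronic energy, 18.8 with zero-point energy, 18.6 as an enthalpy, 18.6 as a free energy (harmonic, 1 atm), 18.9 as a free energy (low modes after Grimme, 1 M).

For the second reaction, in kcal/mol: 20.4 in electronic energy, 20.6 with zero-point energy, 19.4 as an enthalpy, 31.9 as a free energy (harmonic, 1 atm), 30.1 as a free energy (low modes after Grimme, 1 M).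

The ylide and the formamidine enter as two molecules, the imidate with its charged oxygen as one.

Moving the standard state from 1 atm to 1 M lowers the free-energy barrier by 1.9 kcal/mol at 298.15 K (RT ln 24.46) where two molecules become one saddle point, as in the second reaction, and leaves it as it is where one species goes in, as in the first reaction. What is left of the last step once the standard state is set aside, +0.3 in the first reaction and +0.1 kcal/mol in the second, is the low modes' treatment after Grimme.

For the hydrogen shift and the ylide coupling set side by side, in electronic energy the two barriers lie within 1.0 kcal/mol of each other; in free energy (low modes after Grimme, 1 M) the second reaction's is the higher by 11.2 kcal/mol.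

One of the two drawings keeps a single molecule throughout, and the other brings two molecules into one.

Counted as the first reaction's barrier less the second's, the gap goes from +0.4 kcal/mol in electronic energy to -11.2 kcal/mol in free energy (low modes after Grimme, 1 M); of this change by -11.6 kcal/mol, zero-point energy gives -2.2, the step to enthalpy +1.0, the step to free energy -12.5 and the last step +2.1 kcal/mol.

Of the four steps the step to free energy moves the gap most; the step to free energy and the last step pull against each other.

Setting the rearranging molecule beside the joining pair, from enthalpy to free energy (harmonic, 1 atm) the second reaction's barrier shifts by +12.5 and the first reaction's by 0.0 kcal/mol; 12.5 kcal/mol lies between the two steps, and the higher one is the second reaction's.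

The starting material of the hydrogen shift is one molecule, and it is still one structure at its saddle point.

The first reaction's step from enthalpy to free energy (harmonic, 1 atm), 0.0 kcal/mol, by its parts: 0.0 from translation, 0.0 from rotation, 0.0 kcal/mol from vibrations.

At the saddle point of the ylide coupling, the ylide and the formamidine are one structure, linked through the ring of five atoms.

The second reaction's step from enthalpy to free energy (harmonic, 1 atm), +12.5 kcal/mol, by its parts: +10.5 from translation, +4.4 from rotation, -2.4 kcal/mol from vibrations.

Two free molecules stand at the start of the coupling and one at the start of the shift: translation and rotation, the motion of whole molecules, move the second reaction's barrier by +14.9 and the first reaction's by 0.0 kcal/mol: in the second reaction the vibrations give back a part of what the lost motion costs.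

In our pair, the ylide and the formamidine are the two molecules: the step from enthalpy to free energy is the higher for the reaction from two molecules, as in 100 of 100 pairs of this kind.

At the saddle point the two partners are one structure: what were free motions of two whole molecules are vibrations of one; that costs entropy, and so free energy at 298.15 K.

Taking the hydrogen shift and then the ylide coupling one at a time, the step that moves the barrier most is the step from electronic energy to electronic energy with zero-point energy in the first reaction (-2.0 kcal/mol) and the step from enthalpy to free energy (harmonic, 1 atm) in the second (+12.5 kcal/mol).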